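`C=C[N:7]=[N+:2]=[N-:6].CO[C:3](C)=[CH2:1]>>C=C[N:7]1[N:2]=[N:6][C@@:3](C)(OC)[CH2:1]1`

`C=C[N:7]=[N+:2]=[N-:6].C[C:3](C1CC1)=[CH2:1]>>C=C[N:7]1[N:2]=[N:6][C@@:3](C)(C2CC2)[CH2:1]1`

One class holds both reactions shown: taken from left to right as drawn, either one is a 1,3-dipolar cycloaddition of an azide to an alkene.

The single change between the two reactions lies on C3 of the alkene: the methoxy member has a methoxy group there, bound through its oxygen, and the cyclopropyl member has a cyclopropyl group, bound through a ring carbon. On the left-hand side of each member stand two molecules. One is the azide, a chain of N7, N2 and N6 with a vinyl group on N7, a formal positive charge on N2 and a formal negative charge on N6. The other is the alkene, with C1 as a methylene end doubly bonded to C3, which also bears a methyl group. On the right-hand side stands one molecule, with a five-membered ring of N7, N2, N6, C3 and C1 and no formal charges. The right-hand side has two bonds that the left-hand side lacks: N7-C1 forms and N6-C3 forms. C1-C3 drops to a single bond, and N7-N2 drops to a single bond. The changed group sits directly on C3 on both sides, an atom whose bonds change: on the alkene at the left, and on the ring at the right, where C3 is joined to N6 and C1.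

Both reaction energies are defined alike: the difference between the separate, relaxed molecules of the two sides, with the left-hand side subtracted; reactants and products keep the structures optimised at B3LYP-D3(BJ)/def2-SVP, at whichever level their energy is computed; lower means more negative or less positive, and a lower member is named only where the two differ by more than 1.0 kcal/mol; only the level changes; the reaction energies stay electronic and in the gas phase. For the reaction energy at M06-2X/def2-TZVP the calculation returns -27.7 kcal/mol for the methoxy member and -31.9 kcal/mol for the cyclopropyl member; the two differ by 4.2 kcal/mol, with the cyclopropyl member the lower. At ωB97M-V/def2-TZVP the methoxy member shows a reaction energy of -30.8 kcal/mol, the cyclopropyl member one of -34.9 kcal/mol: a difference of 4.1 kcal/mol, and the cyclopropyl member lies lower. The difference, the cyclopropyl member's reaction energy less the methoxy member's, is what a formal exchange would cost or give: the cyclopropyl member's reaction forwards together with the methoxy member's backwards. As the level changes, the methoxy member's reaction energy shifts by -3.1 kcal/mol, the cyclopropyl member's by -3.0 kcal/mol; the difference reads -4.2 kcal/mol at M06-2X/def2-TZVP and -4.1 kcal/mol at ωB97M-V/def2-TZVP and so changes by 0.1 kcal/mol. For this class the count runs over 837 pairs, which draw on 758 reactions: signs aside, the median is 3.3 kcal/mol for a reaction energy's shift and 0.2 kcal/mol for a difference's change, and 0.4 kcal/mol bounds the change in eight pairs out of ten; for the 538 pairs that can be ranked at M06-2X/def2-TZVP, the ranking at ωB97M-V/def2-TZVP is the same in 514, reversed in none and too close to call in 24; the pairs counted for the class include this pair. Given a further pair from this class, take the difference at ωB97M-V/def2-TZVP to be its value at M06-2X/def2-TZVP: within 0.4 kcal/mol of that value eight times out of ten; of the 538 ranked pairs the ranking survives in 514; for a single reaction energy the median shift is 3.3 kcal/mol: at least twice a difference's 0.2 kcal/mol; the counts compare one setting with the other and give no verdict on either level. Held against that rule, this pair's difference changes by 0.1 kcal/mol, within the rule's 0.4 kcal/mol; at M06-2X/def2-TZVP as at ωB97M-V/def2-TZVP, the lower reaction energy belongs to the cyclopropyl member.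

How often such an estimate holds was counted on some computed cases of the class; for further cases it may hold less often.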